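Student: If I quote a barrier for this ring opening, how much does the number depend on the level I name with it?

Tutor: Let us look at the step itself, starting from the drawing. The reactant is `[H]/N=C/OC[C-:7]1[CH2:2][N@H+:3]1C`. It holds a ring of three atoms as drawn: C7, C2 and N3. C7 carries a formal negative charge and, outside the ring, a methylene group that leads on to the oxygen of the formimidate group. N3 carries a formal positive charge, a hydrogen and a methyl group. C2 is a plain methylene between them. The product is `[H]/N=C/OC[C:7](=[CH2:2])[NH:3]C`. Reading one drawing against the other, N3-C2 breaks, and C7-C2 rises to a double bond. N3 stays attached to C7 and keeps its hydrogen and its methyl group, and both formal charges are gone. At the saddle point the reacting atoms form a ring of three atoms.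

The saddle point and the minima on both sides of it were optimised at B3LYP-D3(BJ)/def2-SVP. The other two levels are single points on those same structures. That leaves open questions. Which way does the barrier move when the level is changed, and how much? Do the two other levels move it by the same amount?

Before any energy, the convention: unless something else is named, an energy here is an electronic energy at B3LYP-D3(BJ)/def2-SVP in the gas phase, and a barrier is counted from the minimum at the reactant end of the path.

Take the shifts, one level after another. In the calculation, going from B3LYP-D3(BJ)/def2-SVP to M06-2X/def2-TZVP//B3LYP-D3(BJ)/def2-SVP, in electronic energy in the gas phase, raises the barrier, counted from the minimum at the reactant end of the path, by 5.6 kcal/mol. For the next level, going from B3LYP-D3(BJ)/def2-SVP to ωB97M-V/def2-TZVP//B3LYP-D3(BJ)/def2-SVP, in electronic energy in the gas phase, raises the barrier, counted from the minimum at the reactant end of the path, by 4.3 kcal/mol.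

Now the barriers themselves, in the same order of levels. The climb to the saddle point comes out as a barrier of 22.9 kcal/mol in electronic energy above the minimum at the reactant end of the path at B3LYP-D3(BJ)/def2-SVP in the gas phase. The single points at the second level yield a barrier of 28.5 kcal/mol in electronic energy above the minimum at the reactant end of the path at M06-2X/def2-TZVP//B3LYP-D3(BJ)/def2-SVP in the gas phase. The third level has a barrier of 27.2 kcal/mol in electronic energy above the minimum at the reactant end of the path at ωB97M-V/def2-TZVP//B3LYP-D3(BJ)/def2-SVP in the gas phase.

What about the energy between the two ends of the path? The geometry's own level gives a reaction energy of -63.2 kcal/mol in electronic energy between the minima at the two ends of the path at B3LYP-D3(BJ)/def2-SVP in the gas phase. Next comes a reaction energy of -57.9 kcal/mol in electronic energy between the minima at the two ends of the path at M06-2X/def2-TZVP//B3LYP-D3(BJ)/def2-SVP in the gas phase. The remaining value is a reaction energy of -58.9 kcal/mol in electronic energy between the minima at the two ends of the path at ωB97M-V/def2-TZVP//B3LYP-D3(BJ)/def2-SVP in the gas phase.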